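What happens when `COC(=O)[C:9](C#N)=[N+:2]=[N-:1]` meets `[CH2:7]=[C:4](C)C#N`, and how do I follow it from start to finish?

Start with the bonds that have to be made and broken. Two bonds form: C9-C7 and N1-C4. No bond is lost outright. C9-N2 drops to a single bond, and C7-C4 drops to a single bond. N2-N1 is drawn as a double bond on both sides of the arrow.

Now read the two molecules. In the first, C9 carries an ester group and a cyano group, and it is joined to the chain of N2 and N1, with a formal positive charge on N2 and a formal negative charge on N1. In the second, C4 carries a methyl group and a cyano group, and it is doubly bonded to C7, a methylene end. So C9 has to reach C7, and N1 has to reach C4. The product `COC(=O)[C@:9]1(C#N)[CH2:7][C@:4](C)(C#N)[N:1]=[N:2]1` is a ring of five atoms as drawn: C9, N2, N1, C4 and C7 in that order around it. C9 keeps its ester and cyano groups, C4 keeps its methyl and cyano groups, and the formal charges are gone.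

That leaves three things open. Where along the path does the transition state lie? How high is it? And do C9-C7 and N1-C4 change together or one after the other?

We need two conventions to read the path. The charges are IAO charges and the bond orders are of Wiberg's kind, in the IAO basis. Energies are given in electronic energy at B3LYP-D3(BJ)/def2-SVP in the gas phase, unless something else is named, and a barrier is counted from the complex of the two partners.

Take the two gaps that have to close, C9 to C7 and N1 to C4, and look at them at the reactant end of the path. In the calculation, at 3% of the stretch of the path in which the bonds change the electronic energy at B3LYP-D3(BJ)/def2-SVP in the gas phase is 13.3 kcal/mol above the complex of the two partners, with C9-C7 at 2.56 Å (bond order 0.07), N1-C4 at 2.58 Å (0.05).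

Keep your eye on the same two gaps and move on to the saddle point. Where does it lie? Following the path, we reach it here: the transition state comes at 41% of the stretch of the path in which the bonds change. As for its character, judged by how far the bond changes have come, the transition state is early.

How high is that point? In the calculation the climb comes out as a barrier of 25.2 kcal/mol in electronic energy above the complex of the two partners at B3LYP-D3(BJ)/def2-SVP in the gas phase. Beside it stands a barrier of 28.5 kcal/mol in electronic energy above the complex of the two partners at ωB97M-V/def2-TZVP//B3LYP-D3(BJ)/def2-SVP in the gas phase.

Now for the third question. Each new bond has a midpoint in its change, and those two midpoints are what to compare. C9-C7 is half changed at 46% of the stretch of the path in which the bonds change, and N1-C4 is half changed at 53% of that stretch. For the stretch as a whole, along the path the bonds change in one stage.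

One place remains to look at: the product end, where the two gaps have become bonds of the ring. On the path, at 99% of the stretch of the path in which the bonds change the electronic energy at B3LYP-D3(BJ)/def2-SVP in the gas phase is 2.8 kcal/mol below the complex of the two partners, with C9-C7 at 1.58 Å (bond order 0.94), N1-C4 at 1.64 Å (0.85).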